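The bonds to be made and broken are named by the atom labels of `CC(=O)[N-:5][N+:6](C)=[CH2:7].CO/[CH:4]=[CH:8]/C>>CO[C@@H:4]1[CH2:7][N:6](C)[N:5](C(C)=O)[C@H:8]1C`. The step drawn here, read from left to right, is a 1,3-dipolar cycloaddition of an azomethine imine to an alkene. Two bonds form: C7-C4 joins the methylene end of the azomethine imine to one alkene carbon, and N5-C8 joins its terminal nitrogen to the other. C7-N6 drops to a single bond, and C4-C8 drops to a single bond. The azomethine imine `[CH2:7]=[N+:6](C)[N-:5]C(C)=O` is a three-atom unit, N5, N6 and C7. N5 carries the formal negative charge and an acetyl group; N6 carries the formal positive charge and a methyl group and is double-bonded to C7, which has two hydrogens. In the alkene `C/[CH:8]=[CH:4]/OC`, C4 bears a methoxy group and C8 a methyl group, drawn trans across the double bond, and each of these carbons has one hydrogen. The product `CO[C@@H:4]1[CH2:7][N:6](C)[N:5](C(C)=O)[C@H:8]1C` holds a new five-membered ring of C4, C7, N6, N5 and C8 and has no formal charges; C4 and C8 are its two stereocentres, with the configurations as drawn. Both barriers count from the separated molecules, at B3LYP-D3(BJ)/def2-SVP in the gas phase, with geometries and harmonic frequencies of that level; in this class two molecules meet at the saddle point. The transition state computed for this step is the endo one. Endo and exo go by the alkene's methyl group here, and not by its ether group. Vibrations keep half a quantum each even at absolute zero: the zero-point energy; its change on the way to the saddle point goes into the barrier. For this step the calculation gives 12.7 kcal/mol in electronic energy and 13.9 kcal/mol with zero-point energy: its correction is +1.2 kcal/mol. 101 steps counted for the class: a median correction of +1.5 kcal/mol, four in five between +1.2 kcal/mol and +1.7 kcal/mol; this step's correction lies at the lower end of that range. The rule to carry over: electronic barrier plus 1.5 kcal/mol gives the barrier with zero-point energy, within 0.3 kcal/mol for at least four in five counted steps. Tried on this step: 12.7 kcal/mol and 1.5 kcal/mol add up to 14.2 kcal/mol; the calculation gives 13.9 kcal/mol: 0.3 kcal/mol off, inside the margin.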